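`O=C1CC[N+:6](=[CH2:2])[N-:5]1.COC(=O)O[CH:1]=[CH2:8]>>COC(=O)O[C@H:1]1[N:5]2C(=O)CC[N:6]2[CH2:2][CH2:8]1`

`O=C1CC[N+:6](=[CH2:2])[N-:5]1.C[CH:1]=[CH2:8]>>C[C@@H:1]1[N:5]2C(=O)CC[N:6]2[CH2:2][CH2:8]1`

As drawn, from left to right, either reaction is a 1,3-dipolar cycloaddition of an azomethine imine to an alkene.

The single change between the two structures stands on C1, an alkene carbon that gains a bond: the methoxycarbonyloxy member carries a methoxycarbonyloxy group there, attached through oxygen, and the methyl member carries a methyl group. The alkene of the methoxycarbonyloxy member is methyl vinyl carbonate and that of the methyl member is propene; the other alkene carbon, C8, is an unsubstituted methylene end. The dipole is the same in both members. It is a five-membered ring of N5, N6, two methylene carbons and a carbonyl carbon, with N5 bonded to the carbonyl carbon. N5 bears the negative formal charge; N6 bears the positive one and a double bond to the exocyclic methylene carbon C2. Two bonds form: C2-C8 joins the two methylene ends, and N5-C1 joins the anionic nitrogen to the substituted alkene carbon. In the same step, C2-N6 drops to a single bond, C8-C1 drops to a single bond, and both formal charges vanish. As drawn, no bond breaks. Each product is a neutral bicycle of two five-membered rings fused along the nitrogen-nitrogen bond. The new ring holds C1, N5, N6, C2 and C8, and C1 is now a stereocentre.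

At 1.0 kcal/mol or less a gap counts as too close to call; either member's barrier starts from the separated molecules; the kind of energy and the medium stay the same throughout: electronic energy, in the gas phase; the geometries come from B3LYP-D3(BJ)/def2-SVP for both levels. The members are compared by their endo transition states, and the exo ones are left out. At B3LYP-D3(BJ)/def2-SVP one finds a barrier of 2.1 kcal/mol for the methoxycarbonyloxy member and of 4.7 kcal/mol for the methyl member, a gap of 2.6 kcal/mol with the methoxycarbonyloxy member as the lower. At B3LYP-D3(BJ)/def2-TZVP, the methoxycarbonyloxy member has a barrier of 9.2 kcal/mol and the methyl member one of 9.4 kcal/mol, a gap of 0.2 kcal/mol: too close to call. From B3LYP-D3(BJ)/def2-SVP to B3LYP-D3(BJ)/def2-TZVP the methoxycarbonyloxy member's barrier moves by +7.1 kcal/mol and the methyl member's by +4.7 kcal/mol; taken as the methyl member's barrier less the methoxycarbonyloxy member's, the gap is +2.6 kcal/mol at B3LYP-D3(BJ)/def2-SVP and +0.2 kcal/mol at B3LYP-D3(BJ)/def2-TZVP, a move of 2.4 kcal/mol. Over 105 counted pairs, made of 134 reactions of this class, a gap moves by 0.4 kcal/mol in the median where a barrier moves by 4.7 kcal/mol (sizes alone), and by 0.8 kcal/mol or less in eight pairs of ten; 79 of the pairs have a gap that is called at B3LYP-D3(BJ)/def2-SVP: at B3LYP-D3(BJ)/def2-TZVP the order is kept in 71 of these, turned round in 1 and too close to call in 7; the class's count takes in this pair too. With a further pair of the class in view, what the gap is at B3LYP-D3(BJ)/def2-SVP serves as the estimate at B3LYP-D3(BJ)/def2-TZVP, and eight of ten stay within 0.8 kcal/mol of that; against a gap's 0.4 kcal/mol, a barrier's own median move is 4.7 kcal/mol: twice as much or more; these numbers are on the change of level alone, not on how true either level is. With 2.4 kcal/mol, the move of this pair's gap lies beyond the allowance of 0.8 kcal/mol; the pair's order, called at B3LYP-D3(BJ)/def2-SVP, comes too close to call at B3LYP-D3(BJ)/def2-TZVP.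

How often such an estimate holds was counted on some computed cases of the class; for further cases it may hold less often.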